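`C[C:6]#[N+:5][O-:9].FC(F)(F)/[N:7]=[CH:4]/c1ccccc1>>C[C:6]1=[N:5][O:9][C@H:4](c2ccccc2)[N:7]1C(F)(F)F`

`[CH:6]#[N+:5][O-:9].FC(F)(F)/[N:7]=[CH:4]/c1ccccc1>>FC(F)(F)[N:7]1[CH:6]=[N:5][O:9][C@H:4]1c1ccccc1`

The two reactions drawn here belong to one class: read from left to right, each is a 1,3-dipolar cycloaddition of a nitrile oxide to an imine.

One group separates the two reactions: the methyl member carries a methyl group on C6 of the nitrile oxide, and the hydrogen member carries a hydrogen atom on C6. Every other atom as drawn is common to both. In each nitrile oxide, C6 is joined by a triple bond to N5, and N5 is joined by a single bond to O9; N5 bears a formal positive charge and O9 a formal negative charge. The imine is the same molecule in both members. It has a double bond between N7 and C4; N7 bears a trifluoromethyl group, and C4 bears a phenyl group and a hydrogen atom. Two bonds form in each reaction, C6-N7 and O9-C4, and no bond is drawn as broken outright. C6-N5 drops to a double bond, and N7-C4 drops to a single bond. The group that is changed sits directly on C6, a reacting atom and one end of the new C6-N7 bond. Each product is an uncharged five-membered ring of the atoms C6, N5, O9, C4 and N7, in that order around the ring. Every substituent stays on its atom, and C4 is now a stereocentre.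

No structure is optimised anew for the other kind of energy: geometries and harmonic frequencies are those of B3LYP-D3(BJ)/def2-SVP; gaps of 1.0 kcal/mol or less are left uncalled; all barriers here come from one level, B3LYP-D3(BJ)/def2-SVP, in the gas phase; the zero of both barriers is the separated molecules; zero-point-corrected means that the zero-point energy of the harmonic vibrations is added to the electronic energy.

The barriers in electronic energy are 6.6 kcal/mol for the methyl member and 9.5 kcal/mol for the hydrogen member; the methyl member's is the lower by 2.9 kcal/mol.

In the zero-point-corrected energy the barrier is 7.3 kcal/mol for the methyl member and 10.7 kcal/mol for the hydrogen member; the methyl member's is the lower by 3.4 kcal/mol.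

The methyl member's barrier moves by +0.7 kcal/mol from electronic energy to the zero-point-corrected energy, the hydrogen member's by +1.2 kcal/mol; taken as the hydrogen member's barrier less the methyl member's, the gap is +2.9 kcal/mol in electronic energy and +3.4 kcal/mol in the zero-point-corrected energy, a move of 0.5 kcal/mol.

For the 70 pairs counted in this class, which 61 reactions make up, by size, the median move is 1.0 kcal/mol for a barrier and 0.4 kcal/mol for a gap, and eight gaps of ten move by 0.7 kcal/mol or less; the order that is called in electronic energy, in 59 pairs, stands in the zero-point-corrected energy in 58, is turned round in none and is too close to call in 1; this pair is one of those counted.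

When a further pair of the class is taken up, the gap in electronic energy carries over to the zero-point-corrected energy as it is, within 0.7 kcal/mol in eight cases of ten; a barrier by itself moves by 1.0 kcal/mol in the median, at least twice as far as a gap (0.4 kcal/mol); these numbers are on the change of the kind of energy alone, not on how true the harmonic treatment is.

Here the gap moves by 0.5 kcal/mol and so lies within the 0.7 kcal/mol that eight of ten keep; the methyl member has the lower barrier in electronic energy and in the zero-point-corrected energy alike: the order holds.

How often such an estimate holds was counted on some computed cases of the class; for further cases it may hold less often.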